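What happens, bond by bond and in energy, in the step `Cl[C+]([CH:5]=[CH2:4])[C:3](Cl)=[CH2:9]>>ClC1=[C:3](Cl)[CH2:9][CH2:4][CH+:5]1`?

C4-C9 has to be made, and it is the one new bond. No atom leaves either side of the drawing. C4-C5 and C3-C9, both drawn double in the reactant, each drop to a single bond. C4 and C9 are the two methylene ends of the chain. A chlorine sits on C3 and a second chlorine on the carbon that bears the formal positive charge, the atom joining C3 to C5. In the product that chlorine-bearing carbon is double-bonded to C3, and the formal charge stands on C5. The product holds a five-membered ring.

The step drawn here, read from left to right, is a 4 pi electrocyclic ring closure of a pentadienyl cation.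

What does the saddle point look like? The optimised structure has a single imaginary frequency of 354i cm-1 and a C4-C9 distance of 2.31 Å at the transition state. The same pair of carbons ends up with a C4-C9 distance of 1.54 Å at the product end of the path.

How far has each bond travelled at that point? Bond orders are Wiberg bond orders in the IAO basis and charges are IAO charges, at B3LYP-D3(BJ)/def2-SVP. The calculation finds C4-C9 with a bond order of 0.34 at the transition state, C4-C5 with a bond order of 1.47 and C3-C9 with a bond order of 1.45. C4-C9 has made 29% of its change in bond order. The saddle point is early. The path runs in one stage.

Do the two methylene ends take up charge as they meet? One end starts as C4 with a charge of -0.12 e at the reactant end of the path and stands as C4 with a charge of -0.15 e at the transition state. The other starts as C9 with a charge of -0.15 e at the reactant end of the path and stands as C9 with a charge of -0.17 e at the transition state.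

How high is the climb, and where does the step end? Energies are given in free energy (harmonic, 1 atm) at B3LYP-D3(BJ)/def2-TZVP//B3LYP-D3(BJ)/def2-SVP in the gas phase, unless something else is named, and a barrier is counted from the reactant at its lowest located minimum. The computed climb is a barrier in free energy (harmonic, 1 atm) above the reactant at its lowest located minimum at B3LYP-D3(BJ)/def2-TZVP//B3LYP-D3(BJ)/def2-SVP in the gas phase that comes to 9.9 kcal/mol. The step ends with a -20.8 kcal/mol reaction energy in free energy (harmonic, 1 atm) between the separate, relaxed molecules of the two sides at B3LYP-D3(BJ)/def2-TZVP//B3LYP-D3(BJ)/def2-SVP in the gas phase.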